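Student: How close can a forecast made from the drawn structures alone come to the transition state of this nitrogen shift?

Let me begin with what the forecaster could see, and what not. It saw the reactant `[H]/[N:6]=[C:3](/[CH:4]=[C:2](N)N)[NH:8]N` and the product `N[C:2](N)([CH:4]=[C:3]=[NH:6])[NH:8]N`, the list of bonds that change, and the method that would be used. It saw no number from the calculation.

Read the structures yourself. In the reactant, C3 carries the imine nitrogen N6 and the hydrazino nitrogen N8, and it is joined to C4. C4 is joined by a double bond to C2, which bears two amino groups. In the product, N8 sits on C2. The N8-C2 bond forms and the N8-C3 bond breaks. C2-C4 drops to a single bond, and C3-C4 rises to a double bond. C3 then holds two double bonds in a row, one to C4 and one to N6. The reacting atoms N8, C3, C4 and C2 make a ring of four atoms at the transition state.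

Now the forecast. The forecaster pictured N8 bridging C2 and C3 while its lone pair attacks C2. It reasoned that the two amino groups should make C2 a reasonable site for a nucleophilic nitrogen. It thought that N6 could take up the electron pair released at C3, and that this should ease the cleavage. The forecaster argued that the step would destroy a conjugated system and would give a product of poorer stabilization. It also expected poor orbital overlap in so tight a cyclic arrangement. On these two counts the forecaster expected a high barrier. The forecaster judged that the transition state would lie late, looking like the product. It therefore expected the new bond to C2 to be fairly short already, and it expected the old bond to C3 to be considerably elongated.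

Then the calculation, starting with the geometry. For reference, it gives an N8-C3 distance of 1.42 Å at the reactant end of the path and an N8-C2 distance of 1.49 Å at the product end of the path. Between these two ends the saddle point shows lengths of 1.69 Å for N8-C2 and 1.71 Å for N8-C3 at the transition state. As for the two against each other, N8-C2 at the transition state, 1.69 Å, and N8-C3, 1.71 Å, are about the same.

Distances are one view of the saddle point, and the electronic bookkeeping is another. A word on conventions: the charges are IAO charges and the bond orders are of Wiberg's kind, in the IAO basis, at B3LYP-D3(BJ)/def2-SVP. For the migrating nitrogen the calculation gives an N8-C2 bond order of 0.66 at the transition state and an N8-C3 bond order of 0.61. In terms of progress, N8-C2 has made 71% of its change in bond order, and N8-C3 has made 43% of its change in bond order. As a mean, on average the two forming and breaking bonds stand at 57% of their change in bond order. The carbon skeleton has a C2-C4 bond order of 1.01 and a C3-C4 bond order of 1.54, and beside them stands a C3-N6 bond order of 1.72. The calculation also gives a synchronicity of 0.76 at the transition state.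

The forecaster's talk of a nucleophilic nitrogen makes the charges worth a look. The calculation finds N8 with a charge of -0.28 e at the reactant end of the path and C2 with a charge of 0.26 e. At the saddle point it finds N8 with a charge of -0.18 e at the transition state and C2 with a charge of 0.34 e.

Now we come to the energies. A word on their convention: the level is ωB97M-V/def2-TZVP//B3LYP-D3(BJ)/def2-SVP in the gas phase and the energies are given in electronic energy, unless something else is named; a barrier is counted from the minimum at the reactant end of the path. The climb comes out as a 46.9 kcal/mol barrier in electronic energy above the minimum at the reactant end of the path at ωB97M-V/def2-TZVP//B3LYP-D3(BJ)/def2-SVP in the gas phase. Across the whole step the calculation gives a reaction energy of 22.2 kcal/mol in electronic energy between the minima at the two ends of the path at ωB97M-V/def2-TZVP//B3LYP-D3(BJ)/def2-SVP in the gas phase.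

That leaves your question, which I answer guess by guess. On the height of the climb, the blind forecast of 42.0 kcal/mol for the barrier in electronic energy above the minimum at the reactant end of the path at ωB97M-V/def2-TZVP//B3LYP-D3(BJ)/def2-SVP in the gas phase came out 4.9 kcal/mol too low. On where the saddle point lies along the path, the blind forecast that the transition state would be late does not hold: the saddle point is central. On the bond that N8 makes, the blind forecast of 1.80 Å for N8-C2 at the transition state came out 0.11 Å too long, which counts as a hit. On the bond that N8 gives up, the forecast of 2.05 Å for N8-C3 came out 0.34 Å too long.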